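`Cl[C:7]#[N+:8][N-:1]c1ccccc1.C[C:6]#[CH:5]>>C[c:6]1[c:7](Cl)[n:8][n:1](-c2ccccc2)[cH:5]1`

`Cl[C:7]#[N+:8][N-:1]c1ccccc1.CO[C:6]#[CH:5]>>CO[c:6]1[c:7](Cl)[n:8][n:1](-c2ccccc2)[cH:5]1`

The pair shown is made of two reactions of a single class: each time, from left to right as drawn, a 1,3-dipolar cycloaddition of a nitrile imine to an alkyne.

The single change between the two structures is the group on C6: a methyl group in the methyl member, and a methoxy group, bound through its oxygen, in the methoxy member. The left-hand side of each reaction holds two separate molecules. One is a nitrile imine, a chain of C7, N8 and N1, with chlorine on C7, a triple bond from C7 to N8, a positive formal charge on N8, a negative formal charge on N1 and a phenyl ring on N1. The other is a terminal alkyne, with C6 triple-bonded to C5 and a hydrogen on C5. The right-hand side of each reaction holds one molecule, a five-membered ring of N1, N8, C7, C6 and C5. Two new bonds close it: C7-C6 and N1-C5. The triple bonds of the left-hand side are gone, and C7-N8 and C6-C5 are drawn as double bonds in the ring. The formal charges on N8 and N1 are gone as well. On the left-hand side, C6 is an alkyne carbon; on the right-hand side, it is a ring carbon bonded to C7 and C5. On both sides, the changed group stands directly on C6, an atom whose bonds change.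

Gas phase and electronic energy are common to the four reaction energies; both reaction energies are defined alike: the difference between the separate, relaxed molecules of the two sides, with the left-hand side subtracted; the structures of reactants and products were optimised once, at B3LYP-D3(BJ)/def2-SVP, and both levels use them; lower means more negative or less positive, and a lower member is named only where the two differ by more than 1.0 kcal/mol. The methyl member has a reaction energy of -112.3 kcal/mol at B3LYP-D3(BJ)/def2-SVP, the methoxy member one of -116.4 kcal/mol, so that the methoxy member lies 4.1 kcal/mol lower. At B3LYP-D3(BJ)/def2-TZVP, -104.3 kcal/mol is computed as the reaction energy of the methyl member, -108.6 kcal/mol as that of the methoxy member: the methoxy member is lower in reaction energy by 4.3 kcal/mol. The difference, the methoxy member's reaction energy less the methyl member's, is what a formal exchange would cost or give: the methoxy member's reaction forwards together with the methyl member's backwards. The methyl member's reaction energy shifts by +8.0 kcal/mol between B3LYP-D3(BJ)/def2-SVP and B3LYP-D3(BJ)/def2-TZVP; the methoxy member's shifts by +7.8 kcal/mol; the difference reads -4.1 kcal/mol at B3LYP-D3(BJ)/def2-SVP and -4.3 kcal/mol at B3LYP-D3(BJ)/def2-TZVP and so changes by 0.2 kcal/mol. In this class, where 190 pairs of 199 reactions are counted, signs aside, the median is 8.5 kcal/mol for a reaction energy's shift and 0.5 kcal/mol for a difference's change, and 0.8 kcal/mol bounds the change in eight pairs out of ten; a lower member is named at B3LYP-D3(BJ)/def2-SVP in 136 pairs; at B3LYP-D3(BJ)/def2-TZVP that member stays lower in 128, gives way in none, and the call is too close in 8; the pairs counted for the class include this pair. If a further pair from the class is to be judged, carry the difference at B3LYP-D3(BJ)/def2-SVP over unchanged; eight times out of ten the difference at B3LYP-D3(BJ)/def2-TZVP lies within 0.8 kcal/mol of that; the lower member stays the lower in 128 of 136 pairs that can be ranked; one reaction energy alone shifts by 8.5 kcal/mol in the median, at least double the 0.5 kcal/mol of a difference; the 0.8 kcal/mol reflects how the differences scatter, not how accurate either level is. The rule, applied to this pair, misses by 0.2 kcal/mol, within the 0.8 kcal/mol allowed; and the methoxy member keeps the lower reaction energy from B3LYP-D3(BJ)/def2-SVP to B3LYP-D3(BJ)/def2-TZVP.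

How often such an estimate holds was counted on some computed cases of the class; for further cases it may hold less often.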